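`O=c1o[cH:9][cH:3][c:5](-c2ccccc2)[cH:6]1.CS[C:2]#[CH:1]>>CS[C:2]1=[CH:1][C@H:9]2OC(=O)[C@@H:6]1[C:5](c1ccccc1)=[CH:3]2`

`O=c1o[cH:9][cH:3][c:5](-c2ccccc2)[cH:6]1.[CH:2]#[CH:1]>>O=C1O[C@@H:9]2[CH:3]=[C:5](c3ccccc3)[C@H:6]1[CH:2]=[CH:1]2`

Each of the two reactions drawn here, read from left to right, is a Diels-Alder reaction of a 2-pyrone with an alkyne.

The single change between the two structures stands on C2 of the alkyne: the methylthio member carries a methylthio group there, a sulfur atom bonded to C2 and to a methyl group, and the hydrogen member carries a hydrogen atom. C1 bears a hydrogen atom in each alkyne. The other partner is one molecule in both reactions, a six-membered lactone ring bearing a phenyl group. Going round the ring from the ring oxygen, the atoms are C9, C3, C5, C6 and the carbonyl carbon; the phenyl group stands on C5. Two bonds form in each reaction, C6-C2 and C9-C1, and no bond is drawn as breaking. The changed group sits directly on a reacting atom: C2 is the alkyne carbon that bonds to C6, and C6 is the ring carbon next to the phenyl-bearing C5. Within the ring, C6-C5 and C3-C9 drop to single bonds and C5-C3 rises to a double bond, while C2-C1 goes from a triple bond to a double bond. Each product is a bridged bicycle with C6 and C9 as bridgeheads, joined by three bridges: the lactone unit, the C5-C3 unit and the C2-C1 unit. The phenyl group stays on C5, and in the methylthio member's product the methylthio group stays on C2, now an alkene carbon bonded to C6.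

For either member a barrier is the height above the separated molecules; the geometries come from B3LYP-D3(BJ)/def2-SVP for both levels; a gap is called only where it is larger than 1.0 kcal/mol; the kind of energy and the medium stay the same throughout: electronic energy, in the gas phase.

At B3LYP-D3(BJ)/def2-SVP, the methylthio member has a barrier of 16.5 kcal/mol and the hydrogen member one of 18.9 kcal/mol: the two lie 2.4 kcal/mol apart, and the methylthio member has the lower barrier.

At ωB97M-V/def2-TZVP the calculation gives 21.3 kcal/mol for the methylthio member and 23.1 kcal/mol for the hydrogen member; the gap is 1.8 kcal/mol, and the lower barrier is the methylthio member's.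

From B3LYP-D3(BJ)/def2-SVP to ωB97M-V/def2-TZVP the methylthio member's barrier moves by +4.8 kcal/mol and the hydrogen member's by +4.2 kcal/mol; with its sign, as the hydrogen member's barrier less the methylthio member's, the gap reads +2.4 kcal/mol and then +1.8 kcal/mol: a move of 0.6 kcal/mol.

Taking the counted pairs of the class together, 533 pairs of 315 reactions, barriers move by 4.6 kcal/mol in the median, gaps by 0.6 kcal/mol, each taken without its sign; in eight of ten pairs the gap moves by 1.4 kcal/mol at most; 344 of the pairs have a gap that is called at B3LYP-D3(BJ)/def2-SVP: at ωB97M-V/def2-TZVP the order is kept in 251 of these, turned round in 14 and too close to call in 79; this pair is among those counted.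

Turning to a further pair of the class, carry the gap over from B3LYP-D3(BJ)/def2-SVP to ωB97M-V/def2-TZVP unchanged and allow 1.4 kcal/mol, which covers eight cases of ten; the barriers themselves move at least twice as far: 4.6 kcal/mol in the median against 0.6 kcal/mol; these numbers leave aside how near either level comes to the truth.

With 0.6 kcal/mol, the move of this pair's gap lies within the 1.4 kcal/mol that eight of ten keep; and the order stands: the lower barrier is the methylthio member's at B3LYP-D3(BJ)/def2-SVP and at ωB97M-V/def2-TZVP.

How often such an estimate holds was counted on some computed cases of the class; for further cases it may hold less often.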